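Let us put `NC(=O)[CH2:7][C:5]#[N:8]` on the board and read it as drawn. C7 is a methylene carbon with two neighbours that matter to us: on one side the carbonyl carbon of a primary amide group, on the other C5, the carbon of the cyano group, which is triply bonded to the terminal nitrogen N8. The product we write as `NC(=O)[CH2:7][N+:8]#[C-:5]`. The amide group and the methylene are drawn just as they were, and the two-atom unit has turned round: C7 is joined to N8, N8 carries a formal positive charge, and C5 is the terminal atom with a formal negative charge. Reading the bonds off the two drawings, C7-C5 breaks and C7-N8 forms, while the triple bond between C5 and N8 is drawn triple on both sides.

We have one saddle point for this step, with a minimum on either side of it, and every other level we look at is a single point on those structures. Before any energy goes on the board we fix our convention: barriers are counted from the minimum at the reactant end of the path; unless something else is named they are given in electronic energy, in the gas phase, at B3LYP-D3(BJ)/def2-SVP.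

What do we want to know? How high is the climb at the geometry's own level? What do the other two levels make of it? And how far from the first value does each of them land?

We begin with the barriers, and here with the saddle point and the minima on both sides kept as optimised at B3LYP-D3(BJ)/def2-SVP, the barrier in electronic energy above the minimum at the reactant end of the path in the gas phase comes to 64.1 kcal/mol at B3LYP-D3(BJ)/def2-SVP, 64.4 kcal/mol at B3LYP/def2-SVP and 59.0 kcal/mol at ωB97M-V/def2-TZVP.

The reaction energies get a line of their own. At the geometry's own level we write a reaction energy in electronic energy between the minima at the two ends of the path at B3LYP-D3(BJ)/def2-SVP in the gas phase that comes to 20.7 kcal/mol. Next to it comes a reaction energy in electronic energy between the minima at the two ends of the path at B3LYP/def2-SVP//B3LYP-D3(BJ)/def2-SVP in the gas phase that comes to 20.9 kcal/mol. The third entry is a reaction energy in electronic energy between the minima at the two ends of the path at ωB97M-V/def2-TZVP//B3LYP-D3(BJ)/def2-SVP in the gas phase that comes to 20.9 kcal/mol.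

Now the shifts in the barrier, in the same order of levels. Set against B3LYP-D3(BJ)/def2-SVP, B3LYP/def2-SVP//B3LYP-D3(BJ)/def2-SVP moves the barrier, counted from the minimum at the reactant end of the path, by 0.3 kcal/mol, which counts as about the same, both in electronic energy in the gas phase. Set against B3LYP-D3(BJ)/def2-SVP, ωB97M-V/def2-TZVP//B3LYP-D3(BJ)/def2-SVP lowers the barrier, counted from the minimum at the reactant end of the path, by 5.0 kcal/mol, both in electronic energy in the gas phase.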